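In `Br[C:2]#[N+:3][O-:6].C[C:7](C)=[CH:4]Cl>>C[C:7]1(C)[C:2](Br)=[N:3][O:6][C@@H:4]1Cl` the nitrile oxide `[O-:6][N+:3]#[C:2]Br` meets the alkene `C[C:7](C)=[CH:4]Cl`. In the nitrile oxide, C2 carries the bromine and is bonded to N3, which carries O6. In the alkene, C7 carries two methyl groups and C4 carries one hydrogen and the chlorine. Two bonds form, C2-C7 and O6-C4, the triple bond C2-N3 drops to a double bond, and the double bond C7-C4 drops to a single bond. The product `C[C:7]1(C)[C:2](Br)=[N:3][O:6][C@@H:4]1Cl` has a ring of five atoms. The second member keeps the nitrile oxide and the two methyl groups on C7, and only the group on C4 is changed. The alkene `COC(=O)[CH:4]=[C:7](C)C` has the methoxycarbonyl group in place of the chlorine and leads to `COC(=O)[C@@H:4]1[O:6][N:3]=[C:2](Br)[C:7]1(C)C`. The change therefore sits directly on an atom that gains a bond, and C7 stands next to it.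

The forecaster reasoned that C7 would offer the same surroundings in both members and that the comparison would rest on the group on C4. The methoxycarbonyl group was expected to lower the empty orbital of the alkene and to put the larger lobe of that orbital on C7 where C2 would attach. Its conjugation should cost some extra distortion, but the gain in orbital interaction should outweigh that. Chlorine on C4 was thought to be a weak inductive acceptor with a slightly donating lone pair. The forecaster judged that the chloro alkene would behave much like an ordinary trisubstituted alkene. The forecaster concluded that the methoxycarbonyl member would have the lower barrier and would stand below the chloro member by a clear gap.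

Unless something else is named, an energy here is an electronic energy at ωB97M-V/def2-TZVP on geometries from B3LYP-D3(BJ)/def2-SVP in the gas phase and a barrier is counted from the separated molecules. The blind forecast that the methoxycarbonyl member would have the lower barrier holds: the barrier in electronic energy above the separated molecules at ωB97M-V/def2-TZVP//B3LYP-D3(BJ)/def2-SVP in the gas phase for the methoxycarbonyl member, 12.4 kcal/mol, is lower than that for the chloro member, 14.2 kcal/mol. On the size of the gap, the blind forecast of 2.0 kcal/mol for the gap by which the methoxycarbonyl member would lie below the other, both barriers taken in electronic energy above the separated molecules at ωB97M-V/def2-TZVP//B3LYP-D3(BJ)/def2-SVP in the gas phase, came out 0.2 kcal/mol too large, which counts as a hit. In the calculation, the barrier in electronic energy above the separated molecules at ωB97M-V/def2-TZVP//B3LYP-D3(BJ)/def2-SVP in the gas phase of the chloro member lies 1.8 kcal/mol above that of the methoxycarbonyl member. For the geometry's own level, the barrier in electronic energy above the separated molecules at B3LYP-D3(BJ)/def2-SVP in the gas phase for the chloro member, 8.7 kcal/mol, is higher than that for the methoxycarbonyl member, 7.0 kcal/mol.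

The reacting atoms form a ring of five atoms at the transition state of each member. Charges are IAO charges and bond orders are Wiberg bond orders in the IAO basis, at B3LYP-D3(BJ)/def2-SVP. The group sits on C4. The bond to ask about is O6-C4, and then C2-C7. Across the pair, the two members are about the same in the C2-C7 distance, the O6-C4 distance and the charge on C2, all at the transition state. Of the position of the saddle point on the path, the calculation says that the transition state is early in both members. At the product end of the path, the reaction energy in electronic energy between the separate, relaxed molecules of the two sides at ωB97M-V/def2-TZVP//B3LYP-D3(BJ)/def2-SVP in the gas phase for the chloro member, -58.0 kcal/mol, is lower than that for the methoxycarbonyl member, -52.8 kcal/mol.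

Back at the transition state, the atoms of the forming bond O6-C4 remain to be looked at. At C4 itself, the charge on C4 at the transition state of the chloro member, -0.14 e, is more positive than that at the transition state of the methoxycarbonyl member, -0.18 e. The atom bonding to C4 is O6 with a charge of -0.30 e at the transition state of the chloro member, beside O6 with a charge of -0.28 e at the transition state of the methoxycarbonyl member. The remaining alkene carbon is C7, which carries the two methyl groups and receives the new bond from C2. On this atom, the charge on C7 at the transition state of the methoxycarbonyl member, 0.06 e, is more positive than that at the transition state of the chloro member, 0.02 e. Does the charge on C7 go along with the barrier here?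

In this pair the lower barrier in electronic energy above the separated molecules at ωB97M-V/def2-TZVP//B3LYP-D3(BJ)/def2-SVP in the gas phase goes with the more positive charge on C7 at the transition state.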